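`CC[n:1]1[n:4][c:8](-c2ccc(F)cc2)[o:6][c:7]1=O`

Look first at what hangs on the reactant. It has a five-membered ring. An ethyl group sits on N1, a fluorophenyl group sits on C8, and C7 carries a carbonyl oxygen. N4 and O6 bear no group of their own. Here is the step as drawn: `CC[n:1]1[n:4][c:8](-c2ccc(F)cc2)[o:6][c:7]1=O>>CC[N-:1][N+:4]#[C:8]c1ccc(F)cc1.O=[C:7]=[O:6]`.

The step drawn here, read from left to right, is a loss of carbon dioxide from a 1,3,4-oxadiazol-2(3H)-one to a nitrile imine.

You can see that two bonds break, C8-O6 and N1-C7. C7 and O6 end up in the carbon dioxide, while N1, N4 and C8 stay with the ethyl and fluorophenyl groups.

What would you make of these groups with only the structures in front of you? Take a forecaster who had nothing else. Which bond should give way first? The forecaster reasoned that C8-O6 would stretch first. Breaking it should leave a positive C8 supported by the lone pair of N4 and by the fluorophenyl ring. The forecaster mistakenly thought that the negative charge on O6 would spread over C7, N1 and the carbonyl oxygen, though resonance shares it only between O6 and the carbonyl oxygen. Breaking N1-C7 first would put a positive charge on C7 next to two oxygens and a bare anion on N1, and that should be the less comfortable way. The forecaster expected N1-C7 to lag.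

The forecaster reasoned that an uphill fragmentation would move the transition state toward the product side. The forecaster pictured both bonds still interacting there and concluded that the transition state would be central. The forecaster expected one continuous motion with no hidden intermediate, a path in one stage. The forecaster judged the height of the barrier from other losses of carbon dioxide from rings of this sort.

Now follow the path from the reactant end. Here the level is B3LYP-D3(BJ)/def2-SVP in the gas phase, energies are told in electronic energy and a barrier is measured from the minimum at the reactant end of the path, save where something else is named. The bond orders are of Wiberg's kind, in the IAO basis and the charges are IAO charges.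

Where does the transition state lie? The transition state lies at 55% of the stretch of the path in which the bonds change. Take C8-O6 and N1-C7 next: the point at 55% of the stretch of the path in which the bonds change has an electronic energy at B3LYP-D3(BJ)/def2-SVP in the gas phase of 54.6 kcal/mol above the minimum at the reactant end of the path, with 2.49 Å for C8-O6 (bond order 0.10), 1.66 Å for N1-C7 (0.62).

How high is the barrier? The calculation offers a barrier that comes to 60.2 kcal/mol in electronic energy above the minimum at the reactant end of the path at ωB97M-V/def2-TZVP//B3LYP-D3(BJ)/def2-SVP in the gas phase. The path itself has a barrier that comes to 54.6 kcal/mol in electronic energy above the minimum at the reactant end of the path at B3LYP-D3(BJ)/def2-SVP in the gas phase. The blind forecast of 34.0 kcal/mol for the barrier in electronic energy above the minimum at the reactant end of the path at B3LYP-D3(BJ)/def2-SVP in the gas phase was 20.6 kcal/mol too low.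

The blind forecast that the transition state would be central does not hold: the two breaking bonds have made 68% of their change in bond order at the transition state, on average: by that measure (under 40% early, over 60% late) it is late; where it lies on the way, in per cent of the stretch, is another measure.

And do the bonds change together or one after the other? The blind forecast that C8-O6 would change before N1-C7 along the path holds: along the path N1-C7 lags behind C8-O6. In figures, C8-O6 has made half of its change by 27% of the stretch of the path in which the bonds change, and N1-C7 has made half of its change by 58% of that stretch. For the shape of the path, the blind forecast that the path would run in one stage holds: along the path the bonds change in one stage.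

Look at C8-O6 and N1-C7 once more: the point at 97% of the stretch of the path in which the bonds change has an electronic energy at B3LYP-D3(BJ)/def2-SVP in the gas phase of 48.9 kcal/mol above the minimum at the reactant end of the path, with 2.95 Å for C8-O6 (bond order 0.01), 2.23 Å for N1-C7 (0.14).

The point at 97% of that stretch is not the path's end: its energy stands 6.2 kcal/mol above the minimum at the product end of the path. The calculation gives a reaction energy of 42.7 kcal/mol in electronic energy between the minima at the two ends of the path at B3LYP-D3(BJ)/def2-SVP in the gas phase.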